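At the reactant end of the path two molecules lie side by side in a complex, every bond still as drawn. One is the aminal `C[N:3](C)[CH:1](C)[NH2:2]`. Its carbon C1 carries a methyl group, the dimethylamino nitrogen N3 and the primary amino nitrogen N2, and H2 is one of the hydrogens on N2. The other is the diazene `[H]/[N:7]=[N:6]/[H]`, whose nitrogens N6 and N7 are joined by a double bond and bear one hydrogen each. The products are the hydrazine derivative `C[N:3](C)[NH:6][NH2:7]` and the imine `[H]/[N:2]=[CH:1]\C`.

Reading the two sides against each other gives the list of changes. N7-H2 forms and N3-N6 forms. N2-H2 breaks and N3-C1 breaks. C1-N2 rises to a double bond, and N6-N7 drops to a single bond. The dimethylamino group and H2 thus both pass from the aminal to the diazene, one to each nitrogen. At the transition state the reacting atoms form a ring of six atoms: C1, N2, H2, N7, N6 and N3.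

Three questions are open. Where on the path does the transition state lie? How high is it? Does the transfer of H2 go along with the change at N3, or do these events come one after the other?

Two conventions are needed for what comes next: the bond orders are of Wiberg's kind, in the IAO basis and the charges are IAO charges, and energies are given in electronic energy at B3LYP-D3(BJ)/def2-SVP in the gas phase, unless something else is named, and a barrier is counted from the complex of the two partners.

The place to look on the reactant side of the summit is H2, held between N2 and N7, and beside it N3, held between C1 and N6. In the calculation, 24% into the stretch of the path in which the bonds change, the electronic energy at B3LYP-D3(BJ)/def2-SVP in the gas phase stands at 29.9 kcal/mol above the complex of the two partners; N7-H2 is 1.63 Å long (bond order 0.16), N3-N6 is 1.96 Å long (0.30), N2-H2 is 1.04 Å long (0.76), N3-C1 is 1.62 Å long (0.83).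

As to the summit itself, the transition state lies at 41% of the stretch of the path in which the bonds change. The path's own level gives a 47.7 kcal/mol barrier in electronic energy above the complex of the two partners at B3LYP-D3(BJ)/def2-SVP in the gas phase. The single-point refinement on the same geometry gives a 54.8 kcal/mol barrier in electronic energy above the complex of the two partners at ωB97M-V/def2-TZVP//B3LYP-D3(BJ)/def2-SVP in the gas phase.

On the question of sequence, the proton's two bonds are treated as a pair: along the path N7-H2 and N2-H2 change together. For the link between the proton and the dimethylamino group, along the path N2-H2 and N3-N6 change together. The calculation also characterises the overall profile: the path runs in one stage.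

Beyond the summit the atom to watch is C1, which is giving up N3 while N2 stays attached to it. On the product side, 75% into the stretch of the path in which the bonds change, the electronic energy at B3LYP-D3(BJ)/def2-SVP in the gas phase stands at 33.4 kcal/mol above the complex of the two partners; N7-H2 is 1.04 Å long (bond order 0.81), N3-N6 is 1.53 Å long (0.89), N2-H2 is 1.81 Å long (0.11), N3-C1 is 2.09 Å long (0.24).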